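`C[C:7](C)=[S+:5][O-:2].N#Cc1cccc([C:3]#[CH:4])c1>>C[C:7]1(C)[S:5][O:2][C:3](c2cccc(C#N)c2)=[CH:4]1`

`C[C:7](C)=[S+:5][O-:2].C[C:3]#[CH:4]>>C[C:7]1(C)[S:5][O:2][C:3](C)=[CH:4]1`

Read from left to right, both reactions drawn here are of one class: each is a 1,3-dipolar cycloaddition of a sulfine (a thiocarbonyl oxide) to an alkyne.

Both reactions start from the same molecule, a sulfine that carries two methyl groups on its carbon C7. C7 is double-bonded to S5, which bears a positive formal charge, and S5 is singly bonded to O2, which bears a negative one. The other partner in each case is a terminal alkyne with the triple bond C4-C3: C4 carries a hydrogen, and C3 carries the substituent. In the 3-cyanophenyl member and the methyl member alike, two bonds form: C7-C4 joins the sulfine carbon to the terminal alkyne carbon, and O2-C3 joins the sulfine oxygen to the substituted alkyne carbon. No bond is drawn as breaking. C7-S5 drops to a single bond, and C4-C3 goes from a triple to a double bond. The one group that differs is the substituent on C3, an atom that gains a bond. The 3-cyanophenyl member has a benzene ring attached there through one ring carbon, with a cyano group at the meta position of that ring, further off from the reacting atoms; the methyl member has a methyl group at the same place. Each product is a neutral five-membered ring of C7, S5, O2, C3 and C4, with a double bond between C3 and C4, the two methyl groups on C7 and the substituent on C3.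

Every barrier below is an electronic energy at B3LYP-D3(BJ)/def2-SVP; a barrier means, for both members, the height above the separated molecules; the geometries come from the gas phase for both media; which barrier is the lower is said only for gaps over 1.0 kcal/mol. The 3-cyanophenyl member comes to a barrier of 12.6 kcal/mol in the gas phase, the methyl member to one of 14.2 kcal/mol, a gap of 1.6 kcal/mol with the 3-cyanophenyl member as the lower. The barriers in a conductor-like polarizable continuum model of toluene are 13.8 kcal/mol for the 3-cyanophenyl member and 16.1 kcal/mol for the methyl member; between the two lies a gap of 2.3 kcal/mol, the 3-cyanophenyl member being the lower. Set against the gas phase, the conductor-like model of toluene moves the 3-cyanophenyl member's barrier by +1.2 kcal/mol and the methyl member's by +1.9 kcal/mol; the gap, the methyl member's barrier less the 3-cyanophenyl member's, goes from +1.6 kcal/mol to +2.3 kcal/mol: a move of 0.7 kcal/mol. Over 562 counted pairs, made of 457 reactions of this class, by size, the median move is 1.6 kcal/mol for a barrier and 0.2 kcal/mol for a gap, and eight gaps of ten move by 0.5 kcal/mol or less; the order that is called in the gas phase, in 276 pairs, stands in the conductor-like model of toluene in 243, is turned round in none and is too close to call in 33; this pair is among those counted. For a further pair of this class, take the gap in the gas phase as the estimate of the gap in the conductor-like model of toluene, usually to within 0.5 kcal/mol; the barriers themselves move at least twice as far: 1.6 kcal/mol in the median against 0.2 kcal/mol; these numbers are on the change of medium alone, not on how true the continuum model is. Worked on this pair: a move of 0.7 kcal/mol, beyond the 0.5 kcal/mol that eight of ten keep; the pair's order holds: the 3-cyanophenyl member has the lower barrier in the gas phase and in the conductor-like model of toluene.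

How often such an estimate holds was counted on some computed cases of the class; for further cases it may hold less often.

The def2-SVP basis is too small for the bonds of oxidised sulfur. Outside that comparison, on the same geometries, the more reliable ωB97M-V/def2-TZVP gives gas-phase barriers of 23.1 kcal/mol for the 3-cyanophenyl member and 23.6 kcal/mol for the methyl member. By those values the two barriers are too close to rank.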